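`N[C:2](=O)[NH:5]N[CH:6]=[O:7]`

At the saddle point the reacting atoms C2, N5, C6 and O7 form a ring of four atoms, and every bond that changes lies between members of this ring. The reactant `N[C:2](=O)[NH:5]N[CH:6]=[O:7]` is an open chain. Its carbamoyl carbon C2 is bonded to N5, N5 is bonded to a second nitrogen, and that nitrogen carries the formyl group made of C6 and O7. In the product `N[C:2](=O)[O:7][CH:6]1N[NH:5]1` the carbamoyl group has moved from nitrogen to oxygen. N5-C2 breaks and C2-O7 forms. N5-C6 forms as well, and C6-O7 drops to a single bond. N5 and C6 are both joined to the same unlabelled nitrogen. The drawn product holds a three-membered ring of one carbon and two nitrogens. The whole rearrangement is `N[C:2](=O)[NH:5]N[CH:6]=[O:7]>>N[C:2](=O)[O:7][CH:6]1N[NH:5]1`.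

How high does such an exchange of partners lie above the open chain, and how far does the answer depend on the level at which it is evaluated? A convention is needed here: energies are given in electronic energy at B3LYP-D3(BJ)/def2-SVP in the gas phase, unless something else is named, and a barrier is counted from the minimum at the reactant end of the path. The saddle point and the minima on both sides were optimised at B3LYP-D3(BJ)/def2-SVP; every other level enters as a single point on those structures. For the climb at the geometry's own level the calculation finds a barrier of 79.3 kcal/mol in electronic energy above the minimum at the reactant end of the path at B3LYP-D3(BJ)/def2-SVP in the gas phase, and the two ends of the path are separated by a reaction energy in electronic energy between the minima at the two ends of the path at B3LYP-D3(BJ)/def2-SVP in the gas phase that comes to 35.7 kcal/mol.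

The levels are taken in the order of their names. With the same basis set comes a barrier of 80.0 kcal/mol in electronic energy above the minimum at the reactant end of the path at B3LYP/def2-SVP//B3LYP-D3(BJ)/def2-SVP in the gas phase. Set against the starting level, going from B3LYP-D3(BJ)/def2-SVP to B3LYP/def2-SVP//B3LYP-D3(BJ)/def2-SVP, in electronic energy in the gas phase, moves the barrier, counted from the minimum at the reactant end of the path, by 0.7 kcal/mol, which counts as about the same. The product side at this level shows a reaction energy in electronic energy between the minima at the two ends of the path at B3LYP/def2-SVP//B3LYP-D3(BJ)/def2-SVP in the gas phase that comes to 34.8 kcal/mol.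

Next, a single point yields a barrier of 74.0 kcal/mol in electronic energy above the minimum at the reactant end of the path at M06-2X/def2-TZVP//B3LYP-D3(BJ)/def2-SVP in the gas phase. Here going from B3LYP-D3(BJ)/def2-SVP to M06-2X/def2-TZVP//B3LYP-D3(BJ)/def2-SVP, in electronic energy in the gas phase, lowers the barrier, counted from the minimum at the reactant end of the path, by 5.3 kcal/mol. The accompanying quantity is a reaction energy in electronic energy between the minima at the two ends of the path at M06-2X/def2-TZVP//B3LYP-D3(BJ)/def2-SVP in the gas phase that comes to 26.6 kcal/mol.

The remaining level provides a barrier of 74.0 kcal/mol in electronic energy above the minimum at the reactant end of the path at ωB97M-V/def2-TZVP//B3LYP-D3(BJ)/def2-SVP in the gas phase, along with a reaction energy in electronic energy between the minima at the two ends of the path at ωB97M-V/def2-TZVP//B3LYP-D3(BJ)/def2-SVP in the gas phase that comes to 28.6 kcal/mol. As for the shift, going from B3LYP-D3(BJ)/def2-SVP to ωB97M-V/def2-TZVP//B3LYP-D3(BJ)/def2-SVP, in electronic energy in the gas phase, lowers the barrier, counted from the minimum at the reactant end of the path, by 5.3 kcal/mol.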